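Class, start with what sits on the reacting atoms in `C/[CH:6]=[CH:4]\[CH:7]=[CH2:9].Clc1ccccc1[CH:3]=[O:8]>>C[C@@H:6]1[CH:4]=[CH:7][CH2:9][O:8][C@@H:3]1c1ccccc1Cl`. You can read it straight off the drawing. C6 carries a methyl group, and C9 is a methylene end. C3 is the aldehyde carbon, bonded to a benzene ring with a chlorine on the neighbouring ring carbon, and O8 is the aldehyde oxygen.

As drawn, from left to right, this step is a hetero-Diels-Alder reaction of a diene with a heterodienophile. Which bonds must change? C6-C3 forms and C9-O8 forms. C4-C7 rises to a double bond, while C6-C4, C7-C9 and C3-O8 each drop to a single bond. The product ring holds six atoms, one of them oxygen.

How high should the barrier be? The forecaster reasoned that a carbonyl group would be a poor partner for a diene unless a strong acid activated it. It reasoned that the ring chlorine would offer only mild electron withdrawal, so the orbital match should be modest. The forecaster expected the methyl group on C6 to be forced inward against the inner hydrogen on C9. It thought that paying for this distortion would add to the barrier. The forecaster concluded that the barrier should stand above that of a plain hydrocarbon case.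

And how far should the step go? The forecaster reasoned that two pi bonds would be traded for two sigma bonds. It thought that the carbonyl pi bond would be a costly one to lose. It expected the adjacent methyl and aryl groups to cost some energy as well. The forecaster concluded that the step should be clearly downhill but moderate.

Now fix your terms: unless the sentence names something else, read every energy as electronic energy at ωB97M-V/def2-TZVP on geometries from B3LYP-D3(BJ)/def2-SVP in the gas phase and every barrier as measured from the separated molecules. The path computed for this step runs through the exo saddle point, though the endo one is lower in energy. In the calculation the saddle point comes with a 29.3 kcal/mol barrier at ωB97M-V/def2-TZVP//B3LYP-D3(BJ)/def2-SVP in the gas phase, in electronic energy, above the separated molecules. The blind forecast of 29.0 kcal/mol for the barrier in electronic energy above the separated molecules at ωB97M-V/def2-TZVP//B3LYP-D3(BJ)/def2-SVP in the gas phase was 0.3 kcal/mol too low, which counts as a hit.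

But from where do you count? Move the zero and the same saddle point carries a 33.1 kcal/mol barrier at ωB97M-V/def2-TZVP//B3LYP-D3(BJ)/def2-SVP in the gas phase, in electronic energy, above the complex of the two partners. Now ask the same question of the level that produced the geometries. Counted from the complex of the two partners the barrier in electronic energy at B3LYP-D3(BJ)/def2-SVP in the gas phase is 5.6 kcal/mol higher than counted from the separated molecules. The depth of the complex is no sharp number here: in a double-zeta basis close partners borrow each other's basis functions, and that lowers both the complex and the transition state by a few kcal/mol against the separated molecules.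

What happens if you keep the geometries and swap the energy method? The barrier in electronic energy above the separated molecules in the gas phase, always with the saddle point and the minima on both sides as optimised at B3LYP-D3(BJ)/def2-SVP, comes to 24.0 kcal/mol at B3LYP-D3(BJ)/def2-SVP, 34.9 kcal/mol at B3LYP/6-31G(d), 25.7 kcal/mol at M06-2X/6-31G(d), 30.1 kcal/mol at ωB97X-D/6-311+G(d,p) and 29.3 kcal/mol at ωB97M-V/def2-TZVP. Take the shifts one at a time: with B3LYP-D3(BJ)/def2-SVP as the reference, B3LYP/6-31G(d)//B3LYP-D3(BJ)/def2-SVP gives a barrier, counted from the separated molecules, that is 10.9 kcal/mol higher, in electronic energy in the gas phase. Next, with B3LYP-D3(BJ)/def2-SVP as the reference, M06-2X/6-31G(d)//B3LYP-D3(BJ)/def2-SVP gives a barrier, counted from the separated molecules, that is 1.7 kcal/mol higher, in electronic energy in the gas phase. Then, with B3LYP-D3(BJ)/def2-SVP as the reference, ωB97X-D/6-311+G(d,p)//B3LYP-D3(BJ)/def2-SVP gives a barrier, counted from the separated molecules, that is 6.1 kcal/mol higher, in electronic energy in the gas phase.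

Which way does a continuum model push the barrier? One polar pair reads like this: going from the gas phase to a conductor-like polarizable continuum model of acetonitrile at B3LYP-D3(BJ)/def2-SVP, in electronic energy, raises the barrier, counted from the separated molecules, by 1.9 kcal/mol, and going from the gas phase to the SMD (solvation model based on density) continuum model of acetonitrile at B3LYP-D3(BJ)/def2-SVP, in electronic energy, raises the barrier, counted from the separated molecules, by 1.8 kcal/mol. The other pair runs alongside: going from the gas phase to a conductor-like polarizable continuum model of toluene at B3LYP-D3(BJ)/def2-SVP, in electronic energy, raises the barrier, counted from the separated molecules, by 1.1 kcal/mol, and going from the gas phase to the SMD (solvation model based on density) continuum model of toluene at B3LYP-D3(BJ)/def2-SVP, in electronic energy, raises the barrier, counted from the separated molecules, by 1.5 kcal/mol.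

Where does the step lead? The path has a reaction energy of -18.5 kcal/mol at B3LYP-D3(BJ)/def2-SVP in the gas phase, in electronic energy, between the minima at the two ends of the path. It also shows a reaction energy of -22.7 kcal/mol at ωB97M-V/def2-TZVP//B3LYP-D3(BJ)/def2-SVP in the gas phase, in electronic energy, between the minima at the two ends of the path. The step carries a reaction energy of -26.5 kcal/mol at ωB97M-V/def2-TZVP//B3LYP-D3(BJ)/def2-SVP in the gas phase, in electronic energy, between the separate, relaxed molecules of the two sides. The blind forecast of -17.0 kcal/mol for the reaction energy in electronic energy between the separate, relaxed molecules of the two sides at ωB97M-V/def2-TZVP//B3LYP-D3(BJ)/def2-SVP in the gas phase was 9.5 kcal/mol too high.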